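Read from the drawn structures, the two partners are `[CH:5]1=[CH:6]C[CH:3]=[CH:7]1`, a five-membered carbocycle holding two conjugated double bonds and one methylene group, and `CO/[CH:1]=[CH:2]/C#N`, an alkene whose two carbons each bear one substituent. C1 carries the methoxy group and C2 carries the cyano group. In the ring, C6 and C3 are the two ends of the conjugated unit, each joined to the methylene carbon, while C5 and C7 lie between them. The labelled reaction is `C1[CH:6]=[CH:5][CH:7]=[CH:3]1.CO/[CH:1]=[CH:2]/C#N>>CO[C@H:1]1[C@H:6]2C[C@H:3]([CH:7]=[CH:5]2)[C@@H:2]1C#N`. Two new bonds appear in it: C6-C1 forms and C3-C2 forms. In the same step C6-C5, C7-C3 and C1-C2 each drop to a single bond, and C5-C7 rises to a double bond. The product `CO[C@@H]1[C@@H](C#N)[C@H]2C=C[C@@H]1C2` is bicyclic, with the methylene carbon as a bridge. At the saddle point the reacting atoms form a ring of six atoms, and the approach located is the endo one.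

How high is the barrier of this step, and how far does the number depend on the level at which it is evaluated? One convention applies throughout: barriers are counted from the separated molecules; unless something else is named they are given in electronic energy, in the gas phase, at B3LYP-D3(BJ)/def2-SVP. The saddle point and the minima on both sides were optimised at that level alone, and every other level enters as a single point on those structures. At the geometry's own level the step has a barrier in electronic energy above the separated molecules at B3LYP-D3(BJ)/def2-SVP in the gas phase that comes to 16.2 kcal/mol, along with a reaction energy of -21.5 kcal/mol in electronic energy between the separate, relaxed molecules of the two sides at B3LYP-D3(BJ)/def2-SVP in the gas phase.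

The remaining levels are taken by name, one after another. With the Pople-type basis the result is a barrier in electronic energy above the separated molecules at M06-2X/6-311+G(d,p)//B3LYP-D3(BJ)/def2-SVP in the gas phase that comes to 18.7 kcal/mol; going from B3LYP-D3(BJ)/def2-SVP to M06-2X/6-311+G(d,p)//B3LYP-D3(BJ)/def2-SVP, in electronic energy in the gas phase, raises the barrier, counted from the separated molecules, by 2.6 kcal/mol. The next entry is a barrier in electronic energy above the separated molecules at M06-2X/def2-TZVP//B3LYP-D3(BJ)/def2-SVP in the gas phase that comes to 21.1 kcal/mol, and going from B3LYP-D3(BJ)/def2-SVP to M06-2X/def2-TZVP//B3LYP-D3(BJ)/def2-SVP, in electronic energy in the gas phase, raises the barrier, counted from the separated molecules, by 5.0 kcal/mol. For the range-separated family, going from B3LYP-D3(BJ)/def2-SVP to ωB97X-D/def2-SVP//B3LYP-D3(BJ)/def2-SVP, in electronic energy in the gas phase, raises the barrier, counted from the separated molecules, by 3.8 kcal/mol, and going from B3LYP-D3(BJ)/def2-SVP to ωB97X-D/6-311+G(d,p)//B3LYP-D3(BJ)/def2-SVP, in electronic energy in the gas phase, raises the barrier, counted from the separated molecules, by 5.4 kcal/mol. The final evaluation yields a barrier in electronic energy above the separated molecules at ωB97M-V/def2-TZVP//B3LYP-D3(BJ)/def2-SVP in the gas phase that comes to 21.1 kcal/mol, and going from B3LYP-D3(BJ)/def2-SVP to ωB97M-V/def2-TZVP//B3LYP-D3(BJ)/def2-SVP, in electronic energy in the gas phase, raises the barrier, counted from the separated molecules, by 4.9 kcal/mol.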